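I read the drawing before anything else: `C[C-:4]([N+:3](c1cccnc1)=[CH2:9])/[CH:5]=[C:7](/C)[CH3:6]>>C/[C:4]([N:3](c1cccnc1)[CH3:9])=[CH:5]/[C:7](C)=[CH2:6]`. C9 is a methylene end, double-bonded to N3. N3 bears the formal plus charge and also carries a pyridine ring. Its other neighbour is C4, which bears the formal minus charge and carries a methyl group. C4 is joined to C5, a carbon with one hydrogen, and C5 is double-bonded to C7. C7 carries two methyl groups. One of them is C6, and H6 sits on it.

The step drawn here, read from left to right, is a [1,6] shift of hydrogen from a methyl group, cis to the dipole on the far carbon of the vinyl group, to the methylene end of a vinyl azomethine ylide, giving an N-methyl-1-aminodiene.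

Now I name the changes. One bond forms: H6-C9. One bond breaks: H6-C6. I trace the chain between those two carbons: C6, C7, C5, C4, N3, C9. That makes six atoms, with H6 crossing from one end to the other. The drawn double bonds move as well. C6-C7 rises to a double bond, and so does C5-C4. C7-C5 drops to a single bond, and so does N3-C9. That settles the drawing.

Four questions remain open. How long are the two bonds to H6 at the saddle point? How far has each one come? What charge does H6 carry as it crosses? How high is the climb?

I fix my terms here: by bond order is meant the Wiberg bond order in the IAO basis, by charge the IAO charge, at B3LYP-D3(BJ)/def2-SVP. I take the lengths next. The bond to be broken has an H6-C6 distance of 1.12 Å at the reactant end of the path. The saddle point shows 1.57 Å for H6-C9 and 1.25 Å for H6-C6 at the transition state. The new bond settles at an H6-C9 distance of 1.10 Å at the product end of the path.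

Now I turn to the bond orders. At the saddle point I find a bond order of 0.31 for H6-C9 at the transition state and a bond order of 0.63 for H6-C6. I need these as progress. H6-C9 stands at 28% of its change in bond order. H6-C6 stands at 29% of its change in bond order. H6-C6 and H6-C9 are about equally far along at the transition state. I place the saddle point on the path. This is an early transition state, and the path runs in one stage.

Next I look at the migrating atom. The calculation has H6 with a charge of 0.13 e at the reactant end of the path and H6 with a charge of 0.14 e at the transition state.

That leaves the energy, so I settle the convention. Energies are given in electronic energy at ωB97M-V/def2-TZVP//B3LYP-D3(BJ)/def2-SVP in the gas phase and a barrier is counted from the reactant at its lowest located minimum, unless something else is named. For the climb, the calculation gives a barrier of 7.7 kcal/mol at ωB97M-V/def2-TZVP//B3LYP-D3(BJ)/def2-SVP in the gas phase, in electronic energy, above the reactant at its lowest located minimum. Where does the step end? It closes with a reaction energy of -30.9 kcal/mol at ωB97M-V/def2-TZVP//B3LYP-D3(BJ)/def2-SVP in the gas phase, in electronic energy, between the reactant and the product, each at its lowest located minimum.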